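A: In `C=CC[N+:1](=[CH2:4])[O-:9].C[C:3]1=[CH:6]C1>>C=CC[N:1]1[CH2:4][C@:3]2(C)C[C@@H:6]2[O:9]1`, which bonds have to be made and which broken, and what does each side look like?

B: As drawn, from left to right, this step is a 1,3-dipolar cycloaddition of a nitrone to an alkene. The ring that holds the reacting double bond sits under the dipole's middle atom, and the group on that ring's reacting carbon points away from that atom. The bonds to make are C4-C3 and O9-C6, both new on the product side. C4-N1 drops to a single bond and C3-C6 drops to a single bond, and no link between two atoms is gone altogether. On the left stands the nitrone, `C=CC[N+:1](=[CH2:4])[O-:9]`: N1 bears a formal positive charge and an allyl group, it is double-bonded to C4, a methylene end with two hydrogens, and singly bonded to O9, which bears a formal negative charge. Beside it stands `C[C:3]1=[CH:6]C1`, a three-membered carbon ring in which C3 and C6 share the double bond; C3 carries a methyl group, C6 carries one hydrogen, and a ring methylene links the two. On the right there is one molecule, `C=CC[N:1]1[CH2:4][C@:3]2(C)C[C@@H:6]2[O:9]1`, with no formal charges. Its five-membered ring runs N1, C4, C3, C6, O9 and back to N1, and it shares the edge between C3 and C6 with the three-membered ring. In the product C3 is bonded to four carbons, and C6 to O9, two carbons and its hydrogen. The drawing fixes the configuration at both of these atoms.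

The comparison is of electronic energies in the gas phase; each reaction energy is taken between the separate, relaxed molecules of the two sides; both levels are run on one set of geometries, from B3LYP-D3(BJ)/def2-SVP. From M06-2X/def2-TZVP to ωB97M-V/def2-TZVP this step's reaction energy goes from -53.9 kcal/mol to -56.6 kcal/mol: a shift of -2.7 kcal/mol. In this class, with 482 steps counted, the shift has its median at -1.6 kcal/mol; -2.5 kcal/mol to -0.8 kcal/mol holds eight of ten; this step is not among those counted; it lies under that span. For a further step in this class, the class's rule gives its reaction energy at ωB97M-V/def2-TZVP as the one at M06-2X/def2-TZVP less 1.6 kcal/mol, with a margin of 0.9 kcal/mol, that span's farthest reach from its median; such a margin covers the move from one level to the other and says nothing of the error left at the second. Worked on this step, -53.9 kcal/mol less 1.6 kcal/mol makes -55.5 kcal/mol, where ωB97M-V/def2-TZVP gives -56.6 kcal/mol; the difference, 1.1 kcal/mol, is outside the margin.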